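Bonds to make in `[F:8][C:3][F:1].CC(C)(CC#N)[C:7]#[CH:2]>>CC(C)(CC#N)[C:7]1=[CH:2][C@@:3]1([F:8])[F:1]`: C3-C2 and C3-C7, with nothing drawn as breaking.

The step drawn here, read from left to right, is an addition of a singlet carbene to an alkyne (a cyclopropene forms).

Notes on the partners. The carbene, `[F:8][C:3][F:1]`, is difluorocarbene: one carbon, C3, carrying F8 and F1 and no other atom. C3 has two bonds here, and the drawing puts no formal charge on it. The other molecule, `[CH:2]#[C:7]C(C)(C)CC#N`, is a terminal alkyne, with the triple bond between C2 and C7. C2 is the chain end and carries one hydrogen. C7 carries a quaternary carbon, which holds two methyl groups and a methylene group, and that methylene group is attached to the cyano group. Both new bonds end at C3, one to each alkyne carbon.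

The product, `CC(C)(CC#N)[C:7]1=[CH:2][C:3]1([F:8])[F:1]`, has a new three-membered ring made of C3, C2 and C7. In that ring C2-C7 is drawn as a double bond, where the alkyne has a triple bond. C3 now has four bonds, two to the ring carbons and two to F8 and F1. C2 bears its hydrogen, and C7 bears the quaternary carbon of the side chain.

B3LYP-D3(BJ)/def2-SVP for energies, geometries and harmonic frequencies alike, ideal gases at 298.15 K and 1 atm each; in this class two molecules meet at the saddle point, and barriers count from the separated molecules.

A Gibbs free energy of activation adds to the electronic barrier the changes in zero-point energy, thermal enthalpy and, times minus the temperature, entropy.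

A correction of +11.7 kcal/mol leads from this step's barrier of 4.4 kcal/mol in electronic energy to 16.1 kcal/mol in free energy.

Taken alone the entropy term amounts to +11.4 kcal/mol; joining two freely moving molecules into one unit at the saddle point trades translation and rotation for vibration.

Over 94 counted steps of the class: a median correction of +11.8 kcal/mol, +10.5 kcal/mol to +12.6 kcal/mol for four in five; this step's correction lies inside that range.

An estimate for a further step of the class: its electronic barrier and 11.8 kcal/mol on top, give or take 1.3 kcal/mol; at least four counted steps in five bear that out.

Tried on this step: 4.4 kcal/mol and 11.8 kcal/mol add up to 16.2 kcal/mol; the calculation gives 16.1 kcal/mol: 0.1 kcal/mol off, inside the margin. On the same geometries the more reliable ωB97M-V/def2-TZVP gives this step an electronic barrier of 11.4 kcal/mol.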